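What could a forecaster know here, and what could it not? It had the drawn structures and the bonds marked to change, and it had no number from any calculation: `C[N:9](C)[CH:8](C)C.C[C:4](N)=[O:7]>>C[C@@:4](N)([O:7][CH:8](C)C)[N:9](C)C`. Partner A is `C[C:4](N)=[O:7]`, which bears C4 and O7, and partner B is `C[CH:8](C)[N:9](C)C`, which bears C8 and N9. Read off the drawing, N9-C4 and C8-O7 form, C8-N9 breaks, and C4-O7 drops to a single bond. The four atoms C4, O7, C8 and N9 make up the ring of the transition state. C8 carries two methyl groups, and N9 carries two more.

The forecaster expected the product to be less stable than the amide and the free amine, and it expected the step to run uphill. The forecaster reasoned that O7 would have to reach C8 from the same side that N9 was leaving, and it thought such a shift costly. The forecaster thought that the two methyl groups on C8 would add to the cost. It also thought that they would lend the moving carbon some cationic character, which would stretch both partial bonds. The forecaster judged that N9 would leave poorly and that O7 would attack poorly, so it expected no group present to lower the cost. The forecaster pictured a symmetric arrangement around C8 with a central transition state.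

The structures can take the reasoning no further, and each remaining question needs the calculation. Is there a true saddle point, and what moves in it? The saddle point carries a single imaginary frequency of 464i cm-1. The path runs in one stage. C8-O7 makes up 53% of the stretching of the three forming and breaking bonds in the imaginary mode, C8-N9 makes up 39% of the stretching of the three forming and breaking bonds in the imaginary mode and N9-C4 makes up 8% of the stretching of the three forming and breaking bonds in the imaginary mode.

Where does the moving carbon stand? The bond that must break starts from a C8-N9 distance of 1.48 Å at the reactant end of the path, and the saddle point has a C8-N9 distance of 2.17 Å at the transition state. The forecast of 2.12 Å for C8-N9 was 0.05 Å too short, which counts as a hit. On the oxygen side, the path ends at a C8-O7 distance of 1.43 Å at the product end of the path, and the saddle point has a C8-O7 distance of 2.15 Å at the transition state. The forecast of 2.02 Å for C8-O7 was 0.13 Å too short, which counts as a hit. The third bond in the ring shows an N9-C4 distance of 1.54 Å and then an N9-C4 distance of 1.46 Å at the product end of the path.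

Distances alone leave open how far each bond has come. That question needs bond orders, and charges are IAO charges and bond orders are Wiberg bond orders in the IAO basis, at B3LYP-D3(BJ)/def2-SVP. The optimised structure has a bond order of 0.83 for N9-C4 at the transition state, a bond order of 0.33 for C8-O7 and a bond order of 0.40 for C8-N9. C4-O7 carries a bond order of 1.13 for C4-O7. N9-C4 has covered 85% of the way to its product bond order, while C8-N9 has covered 60% of the way to its product bond order. C8-O7 has covered 35% of the way to its product bond order. The three forming and breaking bonds have made 60% of their change in bond order on average. The blind forecast that the transition state would be central does not hold: this is a late transition state. Along the path N9-C4 changes before C8-O7.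

Which way does charge travel between the partners? Partner A has taken up 0.39 e of charge at the transition state, and partner B has given up 0.39 e of charge at the transition state. Atom by atom, O7 has a charge of -0.50 e on O7 at the reactant end of the path and then a charge of -0.66 e on O7 at the transition state. N9 has a charge of -0.25 e on N9 at the reactant end of the path and then a charge of -0.14 e on N9 at the transition state.

The price of the step is still open, and its terms have to be fixed before any figure means anything. Unless something else is named, an energy here is an electronic energy at ωB97M-V/def2-TZVP on geometries from B3LYP-D3(BJ)/def2-SVP in the gas phase, and a barrier is counted from the separated molecules. Which pair of frontier orbitals stands closer? Partner B brings the HOMO of partner B at -5.7 eV at B3LYP-D3(BJ)/def2-SVP, and partner A brings the LUMO of partner A at 0.8 eV at B3LYP-D3(BJ)/def2-SVP. The gap from the HOMO of partner B to the LUMO of partner A at B3LYP-D3(BJ)/def2-SVP, 6.5 eV, is smaller than the gap from the HOMO of partner A to the LUMO of partner B at B3LYP-D3(BJ)/def2-SVP, 8.2 eV.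

What does it cost to bend the two molecules into their saddle-point shapes? The electronic distortion energy of partner B at B3LYP-D3(BJ)/def2-SVP in the gas phase, 65.7 kcal/mol, is larger than that of partner A, 50.2 kcal/mol. What comes back from their contact? The answer is an electronic interaction energy of -45.6 kcal/mol between the two distorted partners at the transition state at B3LYP-D3(BJ)/def2-SVP in the gas phase. In the calculation, the 50.2 kcal/mol of electronic energy to distort partner A, the 65.7 kcal/mol of electronic energy to distort partner B and the electronic interaction energy of -45.6 kcal/mol between them add up to the barrier of 70.3 kcal/mol in electronic energy above the separated molecules at B3LYP-D3(BJ)/def2-SVP in the gas phase.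

There remains the height of the climb in the terms fixed above. Here the calculation arrives at a barrier of 74.3 kcal/mol in electronic energy above the separated molecules at ωB97M-V/def2-TZVP//B3LYP-D3(BJ)/def2-SVP in the gas phase. The blind forecast of 52.0 kcal/mol for the barrier in electronic energy above the separated molecules at ωB97M-V/def2-TZVP//B3LYP-D3(BJ)/def2-SVP in the gas phase was 22.3 kcal/mol too low.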